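`c1(N2CC[N:7]([C@H](C)CCn3c(oc4c3cccn4)=O)CC2)ccc(cc1)F.C[CH2:6][Br:4]`

We have one bond to make, N7-C6, and one to break, C6-Br4; here is the step in full: `c1(N2CC[N:7]([C@H](C)CCn3c(oc4c3cccn4)=O)CC2)ccc(cc1)F.C[CH2:6][Br:4]>>c1cnc2c(c1)n(c(=O)o2)CC[C@@H](C)[N+:7]1([CH2:6]C)CCN(CC1)c1ccc(cc1)F.[Br-:4]`. The change drawn is a substitution of halide by a tertiary amine. On the left the substrate carries N7 as a ring nitrogen with three bonds to carbon, and the bromoethane carries Br4 on the methylene carbon C6. On the right N7 has four bonds to carbon and a formal positive charge, and Br4 stands alone as bromide. One saddle point lies between these two pictures. Which number do we call its barrier? In which kind of energy do we quote it, and from which zero do we count?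

Let us agree on a convention: the measure is gas-phase electronic energy, from the separate molecules, if nothing else is said. Both geometries and energies were computed with OrbMol v2 (a neural network potential). We begin with the plain case, and the step on our board has a barrier of 25.3 kcal/mol above the separated molecules, in electronic energy. The path was traced from a single starting conformer.

Now we change the kind of energy and go straight to free energy, with its low modes treated after Grimme. In that treatment each vibration's entropy lies between that of a harmonic oscillator and that of a free rotor, the softer the vibration the closer to the rotor, while zero-point energy and enthalpy stay harmonic. The barrier measured from the isolated molecules goes up by 15.5 kcal/mol once free energy (low modes treated after Grimme, 298 K, 1 atm) takes the place of electronic energy. Under our first entry we write a barrier of 40.8 kcal/mol above the separate molecules, in free energy.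

Now the other question: from where do we count? The substrate and the bromoethane offer two zeros, the two molecules apart or the two as one pair. Everything on the board so far uses the first. Counting from the two partners' complex instead of the separated molecules puts 6.3 kcal/mol on the electronic barrier. Our third entry is a barrier of 31.6 kcal/mol above the complex of both partners, in electronic energy. Our fourth entry is a barrier of 33.4 kcal/mol above the two partners' complex, in free energy. The potential was trained to match ωB97M-V/def2-TZVPD.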